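Note to self, groups on the reacting atoms come off the drawing: `CCC/[C:1](C)=[S+:8]/[O-:5].COC(=O)[CH:9]=[CH2:2]>>CCC[C@:1]1(C)[S:8][O:5][C@H:9](C(=O)OC)[CH2:2]1`.

As drawn, from left to right, this step is a 1,3-dipolar cycloaddition of a sulfine (a thiocarbonyl oxide) to an alkene.

The sulfine carbon C1 carries two carbon groups, a methyl and a propyl chain. It is double-bonded to S8, which has a formal plus charge and bears O5, the atom with the formal minus charge. Sulfur has just those two neighbours. The other molecule is methyl acrylate, and its two alkene carbons are different: C2 is a bare methylene end with two hydrogens, while C9 has one hydrogen and the methyl ester group. The ester group stays intact as drawn, and so do the methyl and propyl groups on C1.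

Two bonds form, one at each end of the sulfine unit. C1-C2 is a new bond joining the sulfine carbon to the methylene end. O5-C9 is a new bond joining the sulfine oxygen to the alkene carbon that has the ester. Note the pairing: carbon goes to the methylene end, oxygen to the ester-bearing carbon. C1-S8 drops to a single bond, and C2-C9 drops to a single bond. The transition state is endo, with the ester carbonyl s-cis to the reacting C2-C9 double bond and the reacting atoms in a ring of five atoms.

The product is a neutral five-membered ring, running C1, C2, C9, O5, S8, with sulfur and oxygen as neighbours. C1 now bears the methyl and propyl groups plus S8 and C2; C9 bears hydrogen, the ester group, O5 and C2. Both carbons are stereocentres, drawn with a defined configuration.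

Both barriers are electronic energies in the gas phase, counted from the separated molecules, on geometries from B3LYP-D3(BJ)/def2-SVP.

At M06-2X/def2-TZVP this step's barrier is 19.3 kcal/mol, at ωB97M-V/def2-TZVP 19.1 kcal/mol: a move by -0.2 kcal/mol.

The 423 steps of its class computed alike show +0.3 kcal/mol in the median for that change, eight of ten between -0.3 kcal/mol and +0.8 kcal/mol: this step lies inside that span.

Between M06-2X/def2-TZVP and ωB97M-V/def2-TZVP the class's median move is small, +0.3 kcal/mol: on a next step of this class computed alike it is the allowance that counts: 0.6 kcal/mol around the barrier at M06-2X/def2-TZVP with the median added, as in eight of ten or more of these steps.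

For this step the sum is 19.6 kcal/mol and the barrier at ωB97M-V/def2-TZVP 19.1 kcal/mol: 0.5 kcal/mol apart, within the allowance.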